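On one side stands `Br[c:6]1[cH:9][cH:4][cH:5]o1`, with a bromine on C6 and a hydrogen on C5, the two carbons that flank the ring oxygen. On the other side stands an aldehyde, either `[O:1]=[CH:7]c1ccccc1Cl` or `CC(=O)OC[CH:7]=[O:1]`, with a 2-chlorophenyl group or an acetoxymethyl group on its carbonyl carbon C7. For the 2-chlorophenyl member the reaction as drawn is `Br[c:6]1o[cH:5][cH:4][cH:9]1.Clc1ccccc1[CH:7]=[O:1]>>Clc1ccccc1[C@@H:7]1[C@@:6]2(Br)O[C@H:5]([CH:4]=[CH:9]2)[O:1]1`. Two bonds form, C6-C7 and C5-O1, while C7-O1 drops to a single bond and C9-C4 rises to a double bond. The one change sits right on C7, an atom that gains a bond, and C7 ends up joined to the bromine-bearing C6.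

The forecaster reasoned that conjugation of the 2-chlorophenyl group with the carbonyl would be lost as C7 turned tetrahedral. It also thought the ortho chlorine would force the ring to twist near the bromine. The forecaster expected the ester oxygen of the acetoxymethyl group to pull electron density through one carbon and make C7 more electrophilic. That small, flexible arm should settle into place with no conjugation to lose. The forecaster concluded that the acetoxymethyl member would have the lower barrier, and it guessed a figure for the gap.

Unless something else is named, an energy here is an electronic energy at ωB97M-V/def2-TZVP on geometries from B3LYP-D3(BJ)/def2-SVP in the gas phase and a barrier is counted from the separated molecules. The blind forecast that the acetoxymethyl member would have the lower barrier holds: the barrier in electronic energy above the separated molecules at ωB97M-V/def2-TZVP//B3LYP-D3(BJ)/def2-SVP in the gas phase for the 2-chlorophenyl member, 23.6 kcal/mol, is higher than that for the acetoxymethyl member, 20.8 kcal/mol. As for the size of the gap, the blind forecast of 3.0 kcal/mol for the gap by which the acetoxymethyl member would lie below the other, both barriers taken in electronic energy above the separated molecules at ωB97M-V/def2-TZVP//B3LYP-D3(BJ)/def2-SVP in the gas phase, came out 0.2 kcal/mol too large, which counts as a hit. With the acetoxymethyl group in place of the 2-chlorophenyl group on C7, the barrier in electronic energy above the separated molecules at ωB97M-V/def2-TZVP//B3LYP-D3(BJ)/def2-SVP in the gas phase of the acetoxymethyl member lies 2.8 kcal/mol below that of the 2-chlorophenyl member.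

Now the transition states. By bond order is meant the Wiberg bond order in the IAO basis, by charge the IAO charge, at B3LYP-D3(BJ)/def2-SVP. The place to start is the changed carbon C7 and the C6-C7 bond it is making. The two members are about the same in the mean share of their change in bond order that the two forming bonds have made, the charge on C6, the charge on C5 and the charge on C7, all at the transition state. Across the ring stands the other new bond, C5-O1, and its oxygen end has a reading of its own. At O1, the charge on O1 at the transition state of the acetoxymethyl member, -0.48 e, is more negative than that at the transition state of the 2-chlorophenyl member, -0.45 e. The two new bonds can also be set against each other within each member. On how evenly they change, the synchronicity at the transition state of the acetoxymethyl member, 0.81, is smaller than that at the transition state of the 2-chlorophenyl member, 0.93. The transition state is central in both members.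

The products are `Clc1ccccc1[C@H:7]1[O:1][C@H:5]2[CH:4]=[CH:9][C@:6]1(Br)O2` and `CC(=O)OC[C@H:7]1[O:1][C@H:5]2[CH:4]=[CH:9][C@:6]1(Br)O2`, both with the bromine still on C6 and a double bond at C9-C4. Where the step ends, the reaction energy in electronic energy between the separate, relaxed molecules of the two sides at ωB97M-V/def2-TZVP//B3LYP-D3(BJ)/def2-SVP in the gas phase for the 2-chlorophenyl member, 1.2 kcal/mol, is higher than that for the acetoxymethyl member, -3.2 kcal/mol. For a second reading of the barriers, the barrier in electronic energy above the separated molecules at B3LYP-D3(BJ)/def2-SVP in the gas phase for the acetoxymethyl member, 18.2 kcal/mol, is lower than that for the 2-chlorophenyl member, 22.8 kcal/mol.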